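In the open-chain reactant of the reaction `[H]/N=C(/C)C(C)[CH:3](N)[OH:7]>>[H]/N=C(/C)C(C)[C:3](N)=[O:7].[H][H]`, C3 carries an amino group, a hydroxyl group and a hydrogen atom, H3, and its fourth bond runs to a neighbouring carbon. What changes in this step is this: a hydrogen-hydrogen bond forms, a carbon-hydrogen bond breaks, a hydrogen-oxygen bond breaks and a carbon-oxygen single bond becomes a double bond; the class of this step holds steps that start from one molecule, taken from two public data sets and computed anew, that share one pattern of such changes with it. In the steps of one class the same bonds change and the same ones share an atom; the members have at most 9 non-hydrogen atoms. The reactant `[H]/N=C(/C)C(C)[CH:3](N)[OH:7]` is a single molecule with no ring and no formal charge. The hydroxyl group consists of O7 and its hydrogen H7, and H7 and H3 stand on the neighbouring atoms O7 and C3. The carbon next to C3 bears a methyl group, one hydrogen and an imine carbon; this imine carbon carries a second methyl group and is doubly bonded to a nitrogen with one hydrogen. The C3-H3 bond breaks and the O7-H7 bond breaks, and the new H7-H3 bond forms in dihydrogen, `[H][H]`. The C3-O7 bond rises to a double bond. At the saddle point the reacting atoms C3, H3, H7 and O7 form a ring of four atoms. The organic product `[H]/N=C(/C)C(C)[C:3](N)=[O:7]` is a primary amide: C3 now bears the doubly bonded O7 and the amino group, and holds no hydrogen. Barriers from the minimum at the reactant end of the path, in electronic energy, in the gas phase, on geometries optimised at B3LYP-D3(BJ)/def2-SVP. Between M06-2X/def2-TZVP and ωB97M-V/def2-TZVP this step's barrier moves by -2.2 kcal/mol: from 73.2 kcal/mol to 71.0 kcal/mol. The 106 steps of its class computed alike show -1.8 kcal/mol in the median for that change, eight of ten between -2.7 kcal/mol and -1.4 kcal/mol: this step lies inside that span. For a next step of this class computed alike, add the class's median to its barrier at M06-2X/def2-TZVP and allow 0.9 kcal/mol either way for the barrier at ωB97M-V/def2-TZVP: eight of ten or more of the counted steps lay inside. If nothing is added, this step's barrier at M06-2X/def2-TZVP is 2.2 kcal/mol off the one at ωB97M-V/def2-TZVP; adding the median gives 71.4 kcal/mol and leaves 0.4 kcal/mol: within the allowance. This step belongs to the 106 steps counted.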